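How far have the two new bonds of this ring actually come when the system stands at its transition state? The step as drawn is `C[C:3]#[N+:4][O-:1].O=S(=O)(c1ccc(Cl)cc1)[C:9]#[N:6]>>C[c:3]1[n:4][o:1][c:9](S(=O)(=O)c2ccc(Cl)cc2)[n:6]1`. As drawn, from left to right, this step is a 1,3-dipolar cycloaddition of a nitrile oxide to a cyano group. Partner A is `C[C:3]#[N+:4][O-:1]`, which bears O1, C3 and N4, and partner B is `[N:6]#[C:9]S(=O)(=O)c1ccc(Cl)cc1`, which bears N6 and C9.

Start with what the drawing settles. In partner A, a methyl group sits on C3, C3 is triply bonded to N4, and N4, with its formal positive charge, carries O1, with its formal negative charge. In partner B, C9 is triply bonded to N6 and also bears a sulfonyl group, whose sulfur holds a chlorine-bearing benzene ring. In the product, C3, N4, O1, C9 and N6 make up a five-membered ring, with the methyl group on C3 and the sulfonyl group on C9. Two bonds form: C3-N6 and O1-C9. The drawing settles nothing beyond this. Is there a genuine saddle point between the two ends? Which of the new bonds has come further there? What has become of N4-O1, C3-N4 and N6-C9? Which partner gives electrons, and which one pays for the bending?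

Begin with the geometry. At the saddle point the reacting atoms form a ring of five atoms, with C3-N6 at 2.10 Å and O1-C9 at 2.13 Å at the transition state. This structure has a single imaginary frequency of 407i cm-1. The path runs in one stage.

A distance is no measure of bonding, and that calls for a second quantity. By bond order is meant the Wiberg bond order in the IAO basis, by charge the IAO charge, at B3LYP-D3(BJ)/def2-SVP. The calculation has a C3-N6 bond order of 0.28 at the transition state and an O1-C9 bond order of 0.25. For the bonds the partners bring along, the optimised structure has an N4-O1 bond order of 1.33, a C3-N4 bond order of 2.16 and an N6-C9 bond order of 2.60. The two forming bonds have made 22% of their change in bond order on average, and C3-N6 and O1-C9 are about equally far along at the transition state. The transition state is early.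

Energies need their convention stated. The setting, unless another is named: free energy (low modes after Grimme, 1 atm), ωB97M-V/def2-TZVP//B3LYP-D3(BJ)/def2-SVP, the gas phase, with a barrier measured from the complex of the two partners.

Now the electrons, beginning with the orbitals: the gap from the HOMO of partner B to the LUMO of partner A at B3LYP-D3(BJ)/def2-SVP, 8.7 eV, is larger than the gap from the HOMO of partner A to the LUMO of partner B at B3LYP-D3(BJ)/def2-SVP, 4.4 eV. At the saddle point, partner A has given up 0.08 e of charge at the transition state, and partner B has taken up 0.08 e of charge at the transition state.

What does the bending cost each partner? The electronic distortion energy of partner B at B3LYP-D3(BJ)/def2-SVP in the gas phase, 3.7 kcal/mol, is smaller than that of partner A, 21.1 kcal/mol. The 21.1 kcal/mol of electronic energy to distort partner A, the 3.7 kcal/mol of electronic energy to distort partner B and the electronic interaction energy of -19.7 kcal/mol between them add up to the barrier of 5.1 kcal/mol in electronic energy above the separated molecules at B3LYP-D3(BJ)/def2-SVP in the gas phase.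

How high is the step itself, counted from the complex? The calculation puts it at a barrier of 17.9 kcal/mol above the complex of the two partners, in free energy (low modes after Grimme, 1 atm) at ωB97M-V/def2-TZVP//B3LYP-D3(BJ)/def2-SVP in the gas phase.

And where does the step end? The path closes with a reaction energy of -49.6 kcal/mol between the minima at the two ends of the path, in free energy (low modes after Grimme, 1 atm) at ωB97M-V/def2-TZVP//B3LYP-D3(BJ)/def2-SVP in the gas phase.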